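Which bonds have to be made and broken in `C[S@+:2]([CH2-:7])[C:5](C)(C)[CH3:9]>>C[S:2][CH3:7].C[C:5](C)=[CH2:9]`? You need H9-C7 to form, and you need H9-C9 and C5-S2 to break. The step drawn here, read from left to right, is an alpha',beta elimination of a free sulfonium ylide over five centres, the ylide carbon taking the beta hydrogen, giving an alkene and a sulfide. What do you have on the left? You have one molecule, `[CH2-:7][S@@+:2](C)[C:5](C)(C)[CH3:9]`, with formal charges on two neighbouring atoms: S2 bears the positive charge and C7, the ylide carbon, bears the negative one. S2 carries three carbons: a methyl group, C7 and C5. C5 is the centre of a tert-butyl group, and C9 is one of its three methyl carbons, the one that holds H9. And on the right? You have two neutral molecules. H9 passes from C9 to C7, and dimethyl sulfide, `C[S:2][CH3:7]`, has S2 between two methyl groups. The other product is isobutene, `[CH2:9]=[C:5](C)C`, in which C9-C5 rises to a double bond.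

Every structure stays as optimised in the gas phase; a solvent model changes the energy alone; barriers are told in electronic energy, at B3LYP-D3(BJ)/def2-SVP; as its zero a barrier has the reactant at its lowest located minimum. This step's barrier is 10.5 kcal/mol in the gas phase and 12.2 kcal/mol in a conductor-like polarizable continuum model of acetonitrile, and the shift is +1.7 kcal/mol. In the class as counted, 62 steps, a median shift of +1.2 kcal/mol is found, and a span of +0.3 kcal/mol to +2.2 kcal/mol for eight of ten; this step belongs to those counted and lies within that span. Turning to a further step of this class, the class's rule gives that step's barrier in the conductor-like model of acetonitrile as the one in the gas phase plus 1.2 kcal/mol, in most cases within 1.0 kcal/mol, the farthest that the span runs from its median; the margin tells how well the one medium's barrier can stand in for the other's, nothing on the continuum model's accuracy; the margin of this class is larger than half of its median shift (1.0 kcal/mol against 1.2 kcal/mol): in eight of ten counted steps the barrier shifts the same way, by +0.3 kcal/mol at one end and +2.2 kcal/mol at the other, so the class gives the direction and not the size. With this step's own numbers the rule reads 10.5 kcal/mol plus 1.2 kcal/mol, or 11.7 kcal/mol; computed in the conductor-like model of acetonitrile, the barrier is 12.2 kcal/mol, and that leaves 0.5 kcal/mol, inside the margin; the barrier in the gas phase, left as it is, lies 1.7 kcal/mol from the value computed in the conductor-like model of acetonitrile.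

How often such an estimate holds was counted on some computed cases of the class; for further cases it may hold less often.

On the same geometries the more reliable ωB97M-V/def2-TZVP gives this step a gas-phase barrier of 20.1 kcal/mol.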